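`C[N:3]1[CH:7]=[C:8](CC#N)[C:4](=O)[C:6]1=[O:2]`

Let us begin with the bonds: N3-C6 and C6-C4 are the two that have to break in `C[N:3]1[CH:7]=[C:8](CC#N)[C:4](=O)[C:6]1=[O:2]>>C/[N:3]=[CH:7]/[C:8](CC#N)=[C:4]=O.[C-:6]#[O+:2]`. Nothing has to be made in the sense of a new connection, since no pair of atoms that starts apart ends up bonded.

Look at what that cut does. The ring as drawn holds five atoms. C6 is bonded to N3 and to C4 and carries O2 by a double bond, so cutting both ring bonds at C6 frees C6 and O2 as carbon monoxide. What stays behind is an open chain running N3, C7, C8, C4, with the methyl group still on N3 and the cyanomethyl group still on C8. To reach the drawn product, N3-C7 rises to a double bond, C8-C7 drops to a single bond, C4-C8 rises to a double bond and C6-O2 rises to a triple bond.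

The step drawn here, read from left to right, is a loss of carbon monoxide from a pyrrole-2,3-dione to an imidoylketene.

So we have questions for the board. How high is the saddle point on this path? How much does that height change when we evaluate the same geometries at other levels? And where, in energy, does the step end?

A barrier can be quoted as several correct numbers, so let us fix our convention now: unless the sentence names something else, read every energy as electronic energy at ωB97M-V/def2-TZVP on geometries from B3LYP-D3(BJ)/def2-SVP in the gas phase and every barrier as measured from the reactant at its lowest located minimum.

For this saddle point, the calculation has a barrier that comes to 45.1 kcal/mol above the reactant at its lowest located minimum, in electronic energy at ωB97M-V/def2-TZVP//B3LYP-D3(BJ)/def2-SVP in the gas phase.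

Now we turn to the level of theory and leave the structures untouched: with the saddle point and the minima on both sides kept as optimised at B3LYP-D3(BJ)/def2-SVP, the barrier in electronic energy above the reactant at its lowest located minimum in the gas phase comes to 47.0 kcal/mol at B3LYP-D3(BJ)/def2-SVP, 41.8 kcal/mol at B3LYP-D3(BJ)/def2-TZVP, 45.1 kcal/mol at M06-2X/def2-TZVP, 48.1 kcal/mol at ωB97X-D/def2-TZVP and 45.1 kcal/mol at ωB97M-V/def2-TZVP.

Let us take the comparisons with the geometry's own level one at a time. Staying with the same functional family, in electronic energy in the gas phase, the change from B3LYP-D3(BJ)/def2-SVP to B3LYP-D3(BJ)/def2-TZVP//B3LYP-D3(BJ)/def2-SVP lowers the barrier, counted from the reactant at its lowest located minimum, by 5.2 kcal/mol. Moving along the board, in electronic energy in the gas phase, the change from B3LYP-D3(BJ)/def2-SVP to M06-2X/def2-TZVP//B3LYP-D3(BJ)/def2-SVP lowers the barrier, counted from the reactant at its lowest located minimum, by 1.9 kcal/mol. For the remaining comparison, in electronic energy in the gas phase, the change from B3LYP-D3(BJ)/def2-SVP to ωB97X-D/def2-TZVP//B3LYP-D3(BJ)/def2-SVP raises the barrier, counted from the reactant at its lowest located minimum, by 1.1 kcal/mol.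

That leaves the last question, the energy of the far end of the path.

The step has a 31.1 kcal/mol reaction energy between the minima at the two ends of the path, in electronic energy at ωB97M-V/def2-TZVP//B3LYP-D3(BJ)/def2-SVP in the gas phase.

The path has a 39.3 kcal/mol reaction energy between the minima at the two ends of the path, in electronic energy at B3LYP-D3(BJ)/def2-SVP in the gas phase.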